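`Clc1ccc([N:9]=[N+:5]=[N-:2])cc1.C[CH:6]=[CH2:7]>>C[C@H:6]1[N:9](c2ccc(Cl)cc2)[N:5]=[N:2][CH2:7]1`

`Clc1ccc([N:9]=[N+:5]=[N-:2])cc1.O=[N+]([O-])[CH:6]=[CH2:7]>>O=[N+]([O-])[C@@H:6]1[N:9](c2ccc(Cl)cc2)[N:5]=[N:2][CH2:7]1`

Read from left to right, both reactions drawn here are of one class: each is a 1,3-dipolar cycloaddition of an azide to an alkene.

The methyl member and the nitro member start from the same azide and build the same kind of ring. That azide is a benzene ring with a chlorine atom para to a chain of three nitrogen atoms: N9 is bonded to the benzene ring, N5 stands in the middle with a formal positive charge, and N2 is the end atom with a formal negative charge. Its partner in each member is an alkene with the double bond C6-C7, in which C7 is a terminal methylene carbon. In both members two new bonds form, N9-C6 and N2-C7. C6-C7 drops to a single bond, and N9-N5 drops to a single bond. No bond breaks outright: the atoms of the azide stay linked in their chain, and C6 stays bonded to C7. The one group that is changed is the group on C6. In the methyl member the alkene is propene and C6 carries a methyl group; in the nitro member the alkene is nitroethene and C6 carries a nitro group, attached through its nitrogen atom. The changed group therefore sits directly on an atom that gains a bond. The products are triazolines, five-membered rings made up of N9, N5, N2, C7 and C6, with a double bond N2-N5. Each keeps the chlorophenyl ring on N9 and the methyl or nitro group on C6, and C6 is drawn as a stereocentre of one configuration.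

Both members' barriers are counted from the separated molecules; the geometries come from B3LYP-D3(BJ)/def2-SVP for both levels; two barriers that lie 1.0 kcal/mol or less apart count as too close to call; the barriers are given in electronic energy, in the gas phase.

At B3LYP/def2-SVP, the methyl member has a barrier of 19.4 kcal/mol and the nitro member one of 17.6 kcal/mol; the gap is 1.8 kcal/mol, and the lower barrier is the nitro member's.

The methyl member comes to a barrier of 12.6 kcal/mol at B3LYP-D3(BJ)/def2-SVP, the nitro member to one of 10.7 kcal/mol: the nitro member has the lower barrier, by 1.9 kcal/mol.

The methyl member's barrier moves by -6.8 kcal/mol from B3LYP/def2-SVP to B3LYP-D3(BJ)/def2-SVP, the nitro member's by -6.9 kcal/mol; taken as the nitro member's barrier less the methyl member's, the gap is -1.8 kcal/mol at B3LYP/def2-SVP and -1.9 kcal/mol at B3LYP-D3(BJ)/def2-SVP, a move of 0.1 kcal/mol.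

Taking the counted pairs of the class together, 648 pairs of 640 reactions, 7.5 kcal/mol is the median size of a barrier's move and 0.6 kcal/mol that of a gap's; eight of ten gaps move by 1.2 kcal/mol or less; counted over the 355 pairs whose gap is called at B3LYP/def2-SVP: the same order at B3LYP-D3(BJ)/def2-SVP in 294, the other order in 1, too close to call in 60; this pair is one of those counted.

As for a further pair of this class, the gap at B3LYP-D3(BJ)/def2-SVP is estimated as the gap at B3LYP/def2-SVP, plus or minus 1.2 kcal/mol in eight cases of ten; a single barrier is another matter: its median move, 7.5 kcal/mol, is at least twice the gap's, 0.6 kcal/mol; these numbers leave aside how near either level comes to the truth.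

For this pair the gap's move is 0.1 kcal/mol: within the 1.2 kcal/mol that covers eight cases of ten; the order of the two holds, with the nitro member the lower at B3LYP/def2-SVP as at B3LYP-D3(BJ)/def2-SVP.

How often such an estimate holds was counted on some computed cases of the class; for further cases it may hold less often.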